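The bonds to make and break can all be read from the drawn reaction, `C[CH:5]=[C:4]=O.COC(C[CH:8]=[O:3])OC>>COC(C[C@@H:8]1[C@H:5](C)[C:4](=O)[O:3]1)OC`. C5-C8 forms and C4-O3 forms. C5-C4 drops to a single bond and C8-O3 drops to a single bond. No other bond in the two partners changes.

Take the partners one at a time. The small one is methylketene. C4 is its central carbon, with a double bond to C5 on one side and a double bond to its own oxygen on the other. C5 carries the methyl group and one hydrogen. The other partner is an aldehyde. C8 is the aldehyde carbon, with one hydrogen, a double bond to O3, and a methylene group that leads on to a carbon bearing two methoxy groups. That end of the molecule is an acetal, a protected aldehyde, and it takes no part in the bond changes of this step.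

Now join the partners up. C5 goes to C8 and O3 goes to C4, so the four atoms C4, C5, C8 and O3 close a ring. The product is a four-membered lactone: O3 is the ring oxygen, joined to C8 and C4, and C4 keeps its own oxygen as the lactone carbonyl. The methyl group stays on C5, next to the carbonyl, and the side chain with the acetal stays on C8, next to the ring oxygen. Every atom of both partners ends up in the product, so there is no leaving group and no by-product to deal with. C5 and C8 are stereocentres in the lactone as drawn, and neither is one in the partners.

The calculation treats all this as one step, with a single saddle point between the complex of the two partners and the lactone. How high is that pass?

No structure was relaxed in a solvent: each number there rests on single points at the gas-phase geometries and is set against the gas phase; energies are electronic, at B3LYP-D3(BJ)/def2-SVP, the barrier counted from the complex of the two partners; 0.5 kcal/mol or less counts as about the same. In the calculation this step has a barrier of 29.4 kcal/mol in the gas phase. In the conductor-like model acetonitrile lowers the barrier by 1.8 kcal/mol and toluene lowers it by 0.9 kcal/mol. In SMD acetonitrile lowers the barrier by 2.3 kcal/mol and toluene lowers it by 1.3 kcal/mol. For each solvent the two continuum models, the conductor-like one and SMD, give barriers within 0.5 kcal/mol of each other. By charge is meant the IAO charge. The labelled atoms are C4, the central ketene carbon, C5, the ketene carbon bearing the methyl group, C8, the aldehyde carbon, and O3, the aldehyde oxygen; C5-C8 forms, C4-O3 forms, C5-C4 drops to a single bond and C8-O3 drops to a single bond. The labelled atoms bear about as much charge, whatever its sign, at the transition state as at the reactant end of the path. Of every 100 steps computed alike whose labelled atoms bear about as much charge, signs aside, at the transition state, acetonitrile in the conductor-like model lowers the barrier in 48, leaves it about the same in 35 and raises it in 17: this step is one of the 48 with the lower barrier; in SMD acetonitrile lowers this step's barrier.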